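First thought, on seeing `COc1ccccc1[C@H:8]1[O:9][C:4](=O)[C:7]1(C)C>>COc1ccccc1[CH:8]=[C:7](C)C.O=[C:4]=[O:9]`: a four-membered ring that splits into two molecules. As drawn, from left to right, this step is a loss of carbon dioxide from a beta-lactone ([2+2] cycloreversion to an alkene). What can be read off the drawing? The ring holds C8, O9, C4 and C7. C8 carries the aryl ring with its ortho methoxy group, C7 carries two methyl groups, and C4 carries the carbonyl oxygen. C7-C4 and C8-O9 break, C7-C8 rises to a double bond and O9-C4 rises to a double bond. The products are the alkene `COc1ccccc1C=C(C)C` and carbon dioxide `O=C=O`.

What would decide the look of the saddle point? The forecaster judged the aryl ring on C8 to be electron-rich. It reasoned that this ring would stabilise positive charge at C8 as C8-O9 stretched. The forecaster thought the two methyl groups on C7 would support partial radical or cationic character there as the bond to the carbonyl carbon lengthened. The forecaster concluded that C8-O9 should be noticeably longer than C7-C4 at the transition state. What would the barrier cost? The forecaster reasoned that two sigma bonds had to break with no outside help, and it reasoned that the stabilising groups on both carbons would bring the cost down from the parent case. Where on the path should the saddle point sit? The forecaster argued that an exergonic step releasing a gas should have a transition state that was not late, and it judged that both bonds would be stretched with neither broken, so that the transition state should be central.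

Now the calculation, with geometry ahead of energy. Is the structure found a true saddle point? It has a single imaginary frequency of 689i cm-1. Which motion does that mode carry? C7-C4 makes up 73% of the stretching of the two breaking bonds in the imaginary mode, and C8-O9 makes up 27% of the stretching of the two breaking bonds in the imaginary mode. How long are the two ring bonds there? The path starts from C7-C4 at 1.53 Å at the reactant end of the path and arrives at C7-C4 at 1.70 Å at the transition state. The forecast of 1.95 Å for C7-C4 is 0.25 Å longer than the calculated value. For the other ring bond, the path has C8-O9 at 1.46 Å at the reactant end of the path and then C8-O9 at 2.28 Å at the transition state. The forecast of 2.15 Å for C8-O9 is 0.13 Å shorter than the calculated value and counts as a hit.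

Lengths leave a question open: how much bonding remains in each ring bond, and how much has built up in the two others? By bond order is meant the Wiberg bond order in the IAO basis, by charge the IAO charge, at B3LYP-D3(BJ)/def2-SVP. The saddle point carries a C7-C4 bond order of 0.65 at the transition state beside a C8-O9 bond order of 0.16. For the two other ring bonds it has a C7-C8 bond order of 1.15 and an O9-C4 bond order of 1.48. How far along does that put each breaking bond? C7-C4 has covered 29% of the way to its product bond order, and C8-O9 has covered 83% of the way to its product bond order. The two breaking bonds have made 56% of their change in bond order on average, with a synchronicity of 0.52 at the transition state. The blind forecast that the transition state would be central holds: the transition state is central. Which bond moves in front, and does anything interrupt the path? C8-O9 is further along than C7-C4 at the transition state, and along the path C8-O9 changes before C7-C4. The path has a single stage.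

That leaves the energies, whose terms have to be fixed ahead of any figure. What follows is free energy (low modes after Grimme, 1 atm) at M06-2X/def2-TZVP on geometries from B3LYP-D3(BJ)/def2-SVP in the gas phase wherever nothing else is named, with each barrier counted from the minimum at the reactant end of the path. What is the balance of the whole step? The calculation has a reaction energy of -17.0 kcal/mol in free energy (low modes after Grimme, 1 atm) between the minima at the two ends of the path at M06-2X/def2-TZVP//B3LYP-D3(BJ)/def2-SVP in the gas phase. And how high is the pass, asked of several methods? On the geometries optimised at B3LYP-D3(BJ)/def2-SVP, the saddle point's and those of the minima on both sides, the barrier in free energy (low modes after Grimme, 1 atm) above the minimum at the reactant end of the path in the gas phase comes to 34.2 kcal/mol at B3LYP-D3(BJ)/def2-SVP, 43.9 kcal/mol at M06-2X/6-31G(d), 41.1 kcal/mol at ωB97M-V/def2-TZVP, 39.0 kcal/mol at ωB97X-D/6-311+G(d,p) and 41.3 kcal/mol at M06-2X/def2-TZVP. The blind forecast of 32.0 kcal/mol for the barrier in free energy (low modes after Grimme, 1 atm) above the minimum at the reactant end of the path at M06-2X/def2-TZVP//B3LYP-D3(BJ)/def2-SVP in the gas phase lies 9.3 kcal/mol under the calculated value.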